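The question: in the step `C[C+]([CH:7]=[CH2:5])[C:6](Cl)=[CH2:2]>>CC1=[C:6](Cl)[CH2:2][CH2:5][CH+:7]1`, which bonds change, where on the path does the transition state lie, and how high is the barrier?

C5-C2 has to be made: it is the one new bond, and it joins the two methylene ends of the cation. No bond breaks as drawn. C5-C7 drops to a single bond, and C6-C2 drops to a single bond. In the product a double bond stands between C6 and the carbon that carries the methyl group, and the formal positive charge has passed from that carbon to C7. The chlorine sits on C6, next to the cationic centre, and the methyl group sits on the cationic centre itself; neither stands on C5 or C2. The drawn product is a five-membered ring. As drawn, from left to right, this step is a 4 pi electrocyclic ring closure of a pentadienyl cation.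

Several things stay open. How long is the new bond at the saddle point? How far have the bonds in play come there? Does either methylene end hand electrons to the other as the two approach?

The optimised saddle point has a single imaginary frequency of 331i cm-1. Across the gap between the two methylene ends, the calculation has a C5-C2 distance of 2.35 Å at the transition state, and the closed ring has a C5-C2 distance of 1.53 Å at the product end of the path. By bond order is meant the Wiberg bond order in the IAO basis, by charge the IAO charge, at B3LYP-D3(BJ)/def2-SVP. Three of the bonds in play show a bond order of 0.33 for C5-C2 at the transition state, a bond order of 1.48 for C5-C7 and a bond order of 1.47 for C6-C2. C5-C2 stands at 26% of its change in bond order.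

For the electrons, the computed charges show C5 with a charge of -0.12 e at the reactant end of the path and C5 with a charge of -0.14 e at the transition state. The other end of the new bond shows C2 with a charge of -0.15 e at the reactant end of the path and C2 with a charge of -0.18 e at the transition state.

Where on the path does this point lie? The saddle point is early, and along the path the bonds change in one stage.

That leaves the energies. What follows is electronic energy at ωB97M-V/def2-TZVP on geometries from B3LYP-D3(BJ)/def2-SVP in the gas phase wherever nothing else is named, with each barrier counted from the minimum at the reactant end of the path. How high is the climb to the saddle point? The calculation gives a barrier of 4.9 kcal/mol in electronic energy above the minimum at the reactant end of the path at ωB97M-V/def2-TZVP//B3LYP-D3(BJ)/def2-SVP in the gas phase. Where does the step end? The closed ring stands at a -32.8 kcal/mol reaction energy in electronic energy between the minima at the two ends of the path at ωB97M-V/def2-TZVP//B3LYP-D3(BJ)/def2-SVP in the gas phase.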